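The bonds to settle are two, as drawn in `C/[C:4](=[CH:9]/[CH:5]=[CH:7]\[CH:2]=[CH2:6])[CH2:10]C>>C[C:4](/[CH:9]=[CH:5]\[CH:7]=[CH:2]/[CH3:6])=[CH:10]\C`: H10-C10 breaks and H10-C6 forms. H10 leaves C10, the carbon that carries a methyl group and is joined to C4, and arrives on C6, the methylene end of the chain. Between those two carbons, C10-C4 rises to a double bond, C9-C5 rises to a double bond and C7-C2 rises to a double bond. C4-C9 drops to a single bond, C5-C7 drops to a single bond and C2-C6 drops to a single bond.

As drawn, from left to right, this step is a [1,7]-sigmatropic hydrogen shift.

How high does the saddle point of this step stand above the reactant? An energy has to be fixed before a height can be named. What follows is electronic energy at ωB97M-V/def2-TZVP on geometries from B3LYP-D3(BJ)/def2-SVP in the gas phase wherever nothing else is named, with each barrier counted from the reactant at its lowest located minimum. On that footing, the passage of H10 from C10 to C6 has to clear a barrier in electronic energy above the reactant at its lowest located minimum at ωB97M-V/def2-TZVP//B3LYP-D3(BJ)/def2-SVP in the gas phase that comes to 28.4 kcal/mol.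

Does that height stay the same when the kind of energy changes? The zero-point term comes in first, with a barrier in electronic energy with zero-point energy above the reactant at its lowest located minimum at ωB97M-V/def2-TZVP//B3LYP-D3(BJ)/def2-SVP in the gas phase that comes to 25.6 kcal/mol. Thermal terms enter with the enthalpy, and here the calculation arrives at a barrier in enthalpy above the reactant at its lowest located minimum at ωB97M-V/def2-TZVP//B3LYP-D3(BJ)/def2-SVP in the gas phase that comes to 24.8 kcal/mol.

The free energy of activation is the difference in Gibbs energy between the saddle point and the reactant at a given temperature and standard state, the quantity that stands in the exponent of a rate expression. Taken with every mode harmonic, the step faces a barrier in free energy (harmonic, 1 atm) above the reactant at its lowest located minimum at ωB97M-V/def2-TZVP//B3LYP-D3(BJ)/def2-SVP in the gas phase that comes to 27.5 kcal/mol. The low modes are the next thing to change, and their treatment brings a barrier in free energy (low modes after Grimme, 1 atm) above the reactant at its lowest located minimum at ωB97M-V/def2-TZVP//B3LYP-D3(BJ)/def2-SVP in the gas phase that comes to 26.8 kcal/mol. The standard state comes last. With harmonic modes, the step then faces a barrier in free energy (harmonic, 1 M) above the reactant at its lowest located minimum at ωB97M-V/def2-TZVP//B3LYP-D3(BJ)/def2-SVP in the gas phase that comes to 27.5 kcal/mol. With the low modes treated as before, it faces a barrier in free energy (low modes after Grimme, 1 M) above the reactant at its lowest located minimum at ωB97M-V/def2-TZVP//B3LYP-D3(BJ)/def2-SVP in the gas phase that comes to 26.8 kcal/mol.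

What do other levels of theory make of the same saddle point and the same minima? With the saddle point and the minima on both sides kept as optimised at B3LYP-D3(BJ)/def2-SVP, the barrier in electronic energy above the reactant at its lowest located minimum in the gas phase comes to 22.2 kcal/mol at B3LYP-D3(BJ)/def2-SVP, 26.3 kcal/mol at M06-2X/6-311+G(d,p), 27.1 kcal/mol at M06-2X/def2-TZVP, 26.4 kcal/mol at ωB97X-D/def2-TZVP and 28.4 kcal/mol at ωB97M-V/def2-TZVP. Each of these can be set against the level that supplied the geometries. On that reckoning, in electronic energy in the gas phase, the change from B3LYP-D3(BJ)/def2-SVP to M06-2X/6-311+G(d,p)//B3LYP-D3(BJ)/def2-SVP raises the barrier, counted from the reactant at its lowest located minimum, by 4.1 kcal/mol. In the same way, in electronic energy in the gas phase, the change from B3LYP-D3(BJ)/def2-SVP to M06-2X/def2-TZVP//B3LYP-D3(BJ)/def2-SVP raises the barrier, counted from the reactant at its lowest located minimum, by 4.9 kcal/mol. The third comparison runs likewise: in electronic energy in the gas phase, the change from B3LYP-D3(BJ)/def2-SVP to ωB97X-D/def2-TZVP//B3LYP-D3(BJ)/def2-SVP raises the barrier, counted from the reactant at its lowest located minimum, by 4.2 kcal/mol.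

Does a continuum around the molecule move the saddle point? Four treatments are on hand, two for each of two solvents. For the first solvent, going from the gas phase to a conductor-like polarizable continuum model of acetonitrile at B3LYP-D3(BJ)/def2-SVP, in electronic energy, moves the barrier, counted from the reactant at its lowest located minimum, by 0.7 kcal/mol, which counts as about the same. In its second model, going from the gas phase to the SMD (solvation model based on density) continuum model of acetonitrile at B3LYP-D3(BJ)/def2-SVP, in electronic energy, moves the barrier, counted from the reactant at its lowest located minimum, by 0.4 kcal/mol, which counts as about the same. For the other solvent, going from the gas phase to a conductor-like polarizable continuum model of toluene at B3LYP-D3(BJ)/def2-SVP, in electronic energy, moves the barrier, counted from the reactant at its lowest located minimum, by 0.4 kcal/mol, which counts as about the same. In the remaining case, going from the gas phase to the SMD (solvation model based on density) continuum model of toluene at B3LYP-D3(BJ)/def2-SVP, in electronic energy, moves the barrier, counted from the reactant at its lowest located minimum, by 0.1 kcal/mol, which counts as about the same.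

Where does the step lead, once the former H10 sits on C6? The path shows a -2.5 kcal/mol reaction energy in electronic energy between the minima at the two ends of the path at B3LYP-D3(BJ)/def2-SVP in the gas phase. The step has a -2.7 kcal/mol reaction energy in electronic energy between the minima at the two ends of the path at ωB97M-V/def2-TZVP//B3LYP-D3(BJ)/def2-SVP in the gas phase.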